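`c1ccc([C:1]#[N+:4][S-:8])cc1.COC[C:2]#[CH:6]>>COC[c:2]1[s:8][n:4][c:1](-c2ccccc2)[cH:6]1`

`c1ccc([C:1]#[N+:4][S-:8])cc1.Cl[C:2]#[CH:6]>>Cl[c:2]1[s:8][n:4][c:1](-c2ccccc2)[cH:6]1`

Each of the two reactions drawn here, read from left to right, is a 1,3-dipolar cycloaddition of a nitrile sulfide to an alkyne.

The methoxymethyl member and the chloro member start from the same nitrile sulfide: a phenyl ring on C1, then C1 triple-bonded to a positively charged N4, which carries a negatively charged S8. The partner in each case is a terminal alkyne, with the triple bond between C6 and C2, a hydrogen on C6 and the substituent on C2. The same two bonds form in both reactions: C1-C6 and S8-C2. Nothing is drawn as breaking; C1-N4 and C6-C2 are triple bonds in the reactants and ring bonds in the product. The five atoms C2, S8, N4, C1 and C6 thus close into an isothiazole ring, with the phenyl ring still on C1 and the hydrogen still on C6.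

One group is changed, and it sits on C2, an atom that takes on a new bond. In the methoxymethyl member, C2 carries a methylene joined through oxygen to a methyl. In the chloro member, C2 carries a chlorine atom. Each product keeps its group on C2, right beside S8 in the ring.

At 1.0 kcal/mol or less a gap counts as too close to call; every barrier below is an electronic energy in the gas phase; for either member a barrier is the height above the separated molecules; each structure is the one optimised at B3LYP-D3(BJ)/def2-SVP, whatever the level of its energy.

At B3LYP-D3(BJ)/def2-SVP the calculation gives 5.3 kcal/mol for the methoxymethyl member and 8.6 kcal/mol for the chloro member; the methoxymethyl member's is the lower by 3.3 kcal/mol.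

For the methoxymethyl member the barrier at B3LYP-D3(BJ)/def2-TZVP is 7.6 kcal/mol, for the chloro member it is 10.5 kcal/mol: the methoxymethyl member has the lower barrier, by 2.9 kcal/mol.

From B3LYP-D3(BJ)/def2-SVP to B3LYP-D3(BJ)/def2-TZVP the methoxymethyl member's barrier moves by +2.3 kcal/mol and the chloro member's by +1.9 kcal/mol; the chloro member's barrier less the methoxymethyl member's makes a gap of +3.3 kcal/mol before the change and of +2.9 kcal/mol after, a move of 0.4 kcal/mol.

For the 383 pairs counted in this class, which 291 reactions make up, the sizes of the moves have these medians: 2.2 kcal/mol for a barrier, 0.2 kcal/mol for a gap; for eight of ten gaps the move is 0.6 kcal/mol or less; the order that is called at B3LYP-D3(BJ)/def2-SVP, in 134 pairs, stands at B3LYP-D3(BJ)/def2-TZVP in 106, is turned round in 1 and is too close to call in 27; this pair is one of those counted.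

When a further pair of the class is taken up, the gap at B3LYP-D3(BJ)/def2-TZVP is estimated as the gap at B3LYP-D3(BJ)/def2-SVP, plus or minus 0.6 kcal/mol in eight cases of ten; the barriers themselves move at least twice as far: 2.2 kcal/mol in the median against 0.2 kcal/mol; the 0.6 kcal/mol comes from the spread of the gaps' moves and says nothing of the error of either level.

This pair's own move of the gap, 0.4 kcal/mol, lies within the 0.6 kcal/mol that covers eight cases of ten; the pair's order holds: the methoxymethyl member has the lower barrier at B3LYP-D3(BJ)/def2-SVP and at B3LYP-D3(BJ)/def2-TZVP.

How often such an estimate holds was counted on some computed cases of the class; for further cases it may hold less often.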